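What has to be known before a barrier can be named for a hydrogen that moves between two neighbouring ring carbons? On seeing the structures, the forecaster thought of a shift inside one molecule, in which the hydrogen would have to bridge the two carbons in a tight triangle. The forecaster reasoned that such a bridge should be costly, since the hydrogen would overlap poorly with both carbons at once. It reasoned further that the product would carry separated charges and should therefore lie above the neutral reactant. The forecaster concluded that the transition state should be late, and that the hydrogen would lie closer to the carbon that receives it. From the cost of the bridge and the cost of separating charge, the forecaster expected a high barrier.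

The drawn structures fix the frame. The reactant is `[H]/N=N/[C:3]1=[N:5][NH:7][C:9](=O)[CH2:8]1`, a five-membered ring with a diazenyl group on C3. In labelled form the step reads `[H]/N=N/[C:3]1=[N:5][NH:7][C:9](=O)[CH2:8]1>>[H]/N=N/[C@@H:3]1[N:5]=[NH+:7][C:9]([O-])=[CH:8]1`. C8-H8 breaks and C3-H8 forms. In the product `[H]/N=N/[C@H:3]1[CH:8]=[C:9]([O-])[NH+:7]=[N:5]1` the nitrogen N7 bears a formal positive charge and the oxygen on C9 a formal negative one.

Where does the hydrogen stand at the saddle point? The optimised structure has C3-H8 at 1.17 Å at the transition state, to be set beside C3-H8 at 1.12 Å at the product end of the path. On the forming bond, the blind forecast of 1.32 Å for C3-H8 at the transition state came out 0.15 Å too long, which counts as a hit. How far has the hydrogen left its old carbon? That bond starts with C8-H8 at 1.10 Å at the reactant end of the path, and the calculation finds C8-H8 at 1.62 Å at the transition state. The forecast of 1.40 Å for C8-H8 came out 0.22 Å too short.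

Lengths alone say nothing of the electrons, and a convention is needed to count them: charges are IAO charges and bond orders are Wiberg bond orders in the IAO basis, at B3LYP-D3(BJ)/def2-SVP. Counted this way, C3-H8 stands at 77% of its change in bond order at the transition state, and C8-H8 stands at 78% of its change in bond order. The ring answers too, with a bond order of 1.39 for N7-N5 and a bond order of 1.22 for C8-C9. Does the change come in separate phases? As for the course of the path, along the path the bonds change in one stage. What of the hydrogen's own charge? It goes from H8 with a charge of 0.18 e at the reactant end of the path to H8 with a charge of 0.28 e at the transition state. Turning to the place of the saddle point on the path: the blind forecast that the transition state would be late holds: this is a late transition state.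

How high is the climb, and from where is it counted? The convention comes before any energy: unless something else is named, an energy here is an electronic energy at ωB97M-V/def2-TZVP on geometries from B3LYP-D3(BJ)/def2-SVP in the gas phase, and a barrier is counted from the minimum at the reactant end of the path. The two ends of the path are separated by a reaction energy of 51.2 kcal/mol in electronic energy between the minima at the two ends of the path at ωB97M-V/def2-TZVP//B3LYP-D3(BJ)/def2-SVP in the gas phase. For the climb itself, the computed result is a barrier in electronic energy above the minimum at the reactant end of the path at ωB97M-V/def2-TZVP//B3LYP-D3(BJ)/def2-SVP in the gas phase that comes to 60.5 kcal/mol. Against that height, the blind forecast of 58.0 kcal/mol for the barrier in electronic energy above the minimum at the reactant end of the path at ωB97M-V/def2-TZVP//B3LYP-D3(BJ)/def2-SVP in the gas phase came out 2.5 kcal/mol too low.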